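`CN(N)[C:1](=O)/[CH:7]=[CH:4]\[O:3]N`

Four reacting atoms, C1, C7, C4 and O3, make up the ring at the saddle point of the reaction `CN(N)[C:1](=O)/[CH:7]=[CH:4]\[O:3]N>>CN(N)[C:1](=O)[O:3]N.[CH:4]#[CH:7]`. The bonds that change in this step: a carbon-oxygen bond forms, a carbon-carbon bond breaks, a carbon-oxygen bond breaks and a carbon-carbon double bond becomes a triple bond; the members of its class, steps that start from one molecule, drawn from a public data set and recomputed here, share this pattern. Of a structure only the changing bonds, and which of them have an atom in common, decide on membership; 10 non-hydrogen atoms is the largest member's size. The reactant is one open-chain molecule built around the double bond C4-C7, and each of these two carbons bears one hydrogen. C7 is also bonded to C1, a carbonyl carbon whose remaining neighbour is a nitrogen carrying a methyl group and an amino group. C4 is also bonded to O3, an oxygen whose other neighbour is the nitrogen of a second amino group. As drawn, C1 and O3 stand on the same side of the double bond, linked through C7 and C4, with no bond between them. In this step C1-O3 forms, C1-C7 breaks, C4-O3 breaks and C4-C7 rises to a triple bond. Each of the four ring atoms belongs to two of these changing bonds. One molecule gives two: in one product the new bond places O3 on C1, which now bears two oxygens and the nitrogen with the methyl and amino groups; the other product is ethyne, in which C4 and C7 each bear one hydrogen and the new triple bond. In this class one molecule passes through the saddle point; its barriers here are measured from the minimum at the reactant end of the path, at B3LYP-D3(BJ)/def2-SVP, on that level's own geometries and harmonic frequencies, the gas ideal at 1 atm, 298.15 K. A free energy of activation holds more than the electronic barrier: the changes in zero-point energy and thermal enthalpy, and the entropy change times minus the temperature. In electronic energy the barrier is 81.8 kcal/mol, in free energy 79.3 kcal/mol: this step's correction comes to -2.5 kcal/mol. In the 78 steps counted for this class the median correction is -3.0 kcal/mol, four in five from -4.5 kcal/mol to -2.0 kcal/mol; this step's correction lies inside that range. An estimate for a further step of the class: its electronic barrier with 3.0 kcal/mol taken off, give or take 1.5 kcal/mol; at least four counted steps in five bear that out. The rule's answer for this step is 78.8 kcal/mol, the calculated barrier 79.3 kcal/mol; they part by 0.5 kcal/mol: inside the margin.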